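How close can a forecast made from the bare structures come to the barrier and the transition state of this ring closure?

Let us begin with what the forecaster could see, and what it could not. It had the drawn molecules in front of it, the list of bonds that change, the level and the medium. It was given no number of the calculation: no energy, no length, no bond order.

Look at the drawing as it did. Partner A is `C/[N:1]=[N+:2](\C)[N-:9]C`, which bears N1, N2 and N9, and partner B is `[CH2:4]=[CH2:3]`, which bears C3 and C4. Partner A is a chain of three nitrogens, and each nitrogen carries a methyl group. N1 is joined to N2 by a double bond, N2 bears the formal positive charge, and N9 at the far end bears the formal negative charge. Partner B is a carbon-carbon double bond with only hydrogens attached. Two bonds form in the step, N1-C4 and N9-C3, and a five-membered ring closes, made of N1, N2, N9, C3 and C4. In the drawn product N1-N2 drops to a single bond, and C4-C3 drops to a single bond.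

The forecaster reasoned that partner B would bring no activation of its own. It expected the barrier to rest mainly on the distortion needed to bend partner A and to pyramidalize the two carbons. It reasoned that a free energy counted from the separated molecules would carry a penalty for lost translational and rotational entropy. It expected a free-energy barrier that would stand above the electronic one.

The forecaster thought the two ends of partner A would be nearly alike. It reasoned that the anionic end at N9 would be the more nucleophilic (probably a mistake, since resonance shares the negative charge between N1 and N9) and should run slightly ahead. N9-C3 should therefore be a little shorter than N1-C4 at the transition state. The forecaster expected that difference to stay small, since partner B should offer no electronic bias. The forecaster concluded that the transition state would be early, since the step should be strongly exergonic and the ring should be far from its final geometry.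

Now to the calculation. What follows is free energy (harmonic, 1 M) at ωB97M-V/def2-TZVP on geometries from B3LYP-D3(BJ)/def2-SVP in the gas phase wherever nothing else is named, with each barrier counted from the separated molecules. The saddle point has a single imaginary frequency of 437i cm-1. Along the path the bonds change in one stage.

Before any height, look at the frontier orbitals of the two partners. Partner A has the HOMO of partner A at -5.6 eV at B3LYP-D3(BJ)/def2-SVP and the LUMO of partner A at -0.5 eV at B3LYP-D3(BJ)/def2-SVP. Partner B has the HOMO of partner B at -7.5 eV at B3LYP-D3(BJ)/def2-SVP and the LUMO of partner B at 0.1 eV at B3LYP-D3(BJ)/def2-SVP. The gap from the HOMO of partner B to the LUMO of partner A at B3LYP-D3(BJ)/def2-SVP, 7.0 eV, is larger than the gap from the HOMO of partner A to the LUMO of partner B at B3LYP-D3(BJ)/def2-SVP, 5.8 eV.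

Next comes the cost of reaching the saddle point, split into what each partner pays and what the pair gets back. The 20.3 kcal/mol of electronic energy to distort partner A, the 8.2 kcal/mol of electronic energy to distort partner B and the electronic interaction energy of -14.3 kcal/mol between them add up to the barrier of 14.2 kcal/mol in electronic energy above the separated molecules at B3LYP-D3(BJ)/def2-SVP in the gas phase. The height that the reaction has to clear is a barrier of 29.9 kcal/mol in free energy (harmonic, 1 M) above the separated molecules at ωB97M-V/def2-TZVP//B3LYP-D3(BJ)/def2-SVP in the gas phase. The blind forecast of 25.0 kcal/mol for the barrier in free energy (harmonic, 1 M) above the separated molecules at ωB97M-V/def2-TZVP//B3LYP-D3(BJ)/def2-SVP in the gas phase lies 4.9 kcal/mol under the calculated value.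

Consider now how the ring looks at the saddle point, one forming bond at a time. The optimised structure has N1-C4 at 2.10 Å at the transition state. The forecast of 2.30 Å for N1-C4 is 0.20 Å longer than the calculated value. At the other end of partner A, the calculation places N9-C3 at 2.14 Å. The forecast of 2.22 Å for N9-C3 is 0.08 Å longer than the calculated value and counts as a hit. For scale, the path ends with N1-C4 at 1.46 Å at the product end of the path and N9-C3 at 1.49 Å.

Lengths are one measure, and there is a second. The charges are IAO charges and the bond orders are of Wiberg's kind, in the IAO basis, at B3LYP-D3(BJ)/def2-SVP. Between the two partners the calculation finds N1-C4 with a bond order of 0.42 at the transition state and N9-C3 with a bond order of 0.40. The remaining changing bonds are N1-N2 with a bond order of 1.26, C4-C3 with a bond order of 1.52 and N2-N9 with a bond order of 1.28. The structure has a synchronicity of 0.99 at the transition state. Along the path N1-C4 and N9-C3 change together.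

Across the pair, partner A has given up 0.03 e of charge at the transition state, and partner B has taken up 0.03 e of charge at the transition state. The motion at the saddle point spreads over both forming bonds. Of the stretching of the two forming bonds in the imaginary mode, N1-C4 makes up 46%, and of the stretching of the two forming bonds in the imaginary mode, N9-C3 makes up 54%.

That leaves the question of where on the path this structure stands. The two forming bonds have made 41% of their change in bond order on average at the transition state. The blind forecast that the transition state would be early does not hold: this is a central transition state.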